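Let us start with what is drawn on the board. The reactant is `CC(N)([CH:7]=[O:8])[C:5](O)([OH:3])[CH3:4]`. At its centre stands a quaternary carbon that carries a methyl group, an amino group and the two carbons that matter to us. One of these is C7, the aldehyde carbon, doubly bonded to O8. The other is C5, which bears two hydroxyl groups and the methyl carbon C4. One of those hydroxyl groups is O3 with its hydrogen H3. The product is `CC(N)([CH:7]([OH:8])[CH3:4])[C:5](O)=[O:3]`: C7 is now a secondary alcohol carbon carrying C4, and C5 is the carbon of a carboxylic acid group.

So we can write down the bonds. C7-C4 forms and O8-H3 forms. C4-C5 breaks and O3-H3 breaks. C5-O3 rises to a double bond, and C7-O8 drops to a single bond. The reacting atoms C4, C5, O3, H3, O8 and C7 close a ring of six atoms at the transition state.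

What would one say with only this drawing? The forecaster pictured a methyl shift coupled to a proton relay, all in a neutral molecule with no acid or base to help. The forecaster reasoned that a methyl group bridging two carbons would be costly, and it reasoned that a proton passed through a tight ring at the same moment would add to the cost, so a high barrier was expected. It thought that the hydroxyl groups on C5 should ease the departure of the methyl group somewhat. On sequence, the forecaster argued that the proton transfer would build up the alkoxide character that pushes the methyl group off C5, so O8-H3 should change before C4-C5. The transition state was expected to be central, and the path was expected to run in one stage through one saddle.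

Now we walk the path. Two conventions, said once: bond orders are Wiberg bond orders in the IAO basis and charges are IAO charges; and energies are given in electronic energy at B3LYP-D3(BJ)/def2-SVP in the gas phase, unless something else is named, and a barrier is counted from the minimum at the reactant end of the path.

We stop at the top and look at where the methyl carbon stands between C5 and C7, and where H3 stands between its two oxygens: at 50% of the stretch of the path in which the bonds change the electronic energy at B3LYP-D3(BJ)/def2-SVP in the gas phase is 54.6 kcal/mol above the minimum at the reactant end of the path, with C7-C4 at 2.18 Å (bond order 0.39), O8-H3 at 1.44 Å (0.26), C4-C5 at 2.23 Å (0.36), O3-H3 at 1.07 Å (0.59). In the calculation the transition state lies at 50% of the stretch of the path in which the bonds change. The climb from the reactant comes out as a 54.6 kcal/mol barrier in electronic energy above the minimum at the reactant end of the path at B3LYP-D3(BJ)/def2-SVP in the gas phase. Beside it, on the same geometries, stands a 59.7 kcal/mol barrier in electronic energy above the minimum at the reactant end of the path at ωB97M-V/def2-TZVP//B3LYP-D3(BJ)/def2-SVP in the gas phase. On the height: the blind forecast of 48.0 kcal/mol for the barrier in electronic energy above the minimum at the reactant end of the path at B3LYP-D3(BJ)/def2-SVP in the gas phase came out 6.6 kcal/mol too low.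

Where does this saddle sit between the two ends, judged by the bonds? The blind forecast that the transition state would be central does not hold: judged by how far the bond changes have come, the transition state is early.

Next we ask about the proton, which has one bond to give up and one to make. For these two bonds along the path O3-H3 and O8-H3 change together. As for the proton against the methyl departure, the blind forecast that O8-H3 would change before C4-C5 along the path has the numbers leaning against it: at the transition state they put C4-C5 ahead, though not by enough on every measure for a firm call. Concerning the number of stages, the forecast that the path would run in one stage holds: along the path the bonds change in one stage.

What remains is the product end. There we look at how close C4 has come to C7 and how much is left between C4 and C5: at 96% of the stretch of the path in which the bonds change the electronic energy at B3LYP-D3(BJ)/def2-SVP in the gas phase is 5.6 kcal/mol above the minimum at the reactant end of the path, with C7-C4 at 1.75 Å (bond order 0.92), O8-H3 at 0.98 Å (0.76), C4-C5 at 2.49 Å (0.02), O3-H3 at 1.67 Å (0.11).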